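`C/[N:3]=[C:2](\C)[O:6][c:1]1ccccc1C1CC1>>C[N:3]([C:2](C)=[O:6])[c:1]1ccccc1C1CC1`

`CCC(=O)c1cccc[c:1]1[O:6]/[C:2](C)=[N:3]/C>>CCC(=O)c1cccc[c:1]1[N:3](C)[C:2](C)=[O:6]`

As drawn, from left to right, either reaction is a Chapman rearrangement.

The single change between the two structures is one ring substituent: the cyclopropyl member carries a cyclopropyl group, a three-membered carbocycle joined to the benzene ring through one of its carbons, and the propanoyl member carries a propanoyl group, a ketone whose carbonyl carbon is joined to the benzene ring and also bears an ethyl group. Everything else in the two reactants is drawn alike. Each reactant is an aryl imidate. Ring carbon C1 is bound to O6, and O6 is bound to C2. C2 bears a methyl group and is double-bonded to N3, and N3 bears a methyl group. The same changes take place in both reactions: C1-N3 forms, C1-O6 breaks, O6-C2 rises to a double bond, and C2-N3 drops to a single bond. The aryl ring thereby passes from O6 to N3. The varied group stands on the ring carbon next to C1; that ring carbon itself gains and loses no bond. The group's own bonds are drawn unchanged from reactant to product. Each product is a tertiary amide: N3 carries the methyl group, the aryl ring and C2, and C2 carries O6 and the methyl group of the acetyl unit.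

A barrier means, for both members, the height above the reactant at its lowest located minimum; at 1.0 kcal/mol or less a gap counts as too close to call; the level B3LYP-D3(BJ)/def2-SVP and the gas phase hold for every barrier here; each structure is optimised at B3LYP-D3(BJ)/def2-SVP, and the harmonic frequencies are computed on it at the same level; the free energies are for 298.15 K, each molecule taken as an ideal gas at 1 atm. In electronic energy, the cyclopropyl member has a barrier of 41.3 kcal/mol and the propanoyl member one of 33.7 kcal/mol; the gap is 7.6 kcal/mol, and the lower barrier is the propanoyl member's. In free energy the calculation gives 40.3 kcal/mol for the cyclopropyl member and 33.7 kcal/mol for the propanoyl member; between the two lies a gap of 6.6 kcal/mol, the propanoyl member being the lower. From electronic energy to free energy the cyclopropyl member's barrier moves by -1.0 kcal/mol and the propanoyl member's by 0.0 kcal/mol: the gap (the propanoyl member's barrier less the cyclopropyl member's) goes from -7.6 kcal/mol to -6.6 kcal/mol and so moves by 1.0 kcal/mol. For the 178 pairs counted in this class, which 132 reactions make up, a barrier's move has a median size of 1.0 kcal/mol, a gap's move one of 0.5 kcal/mol, and eight of ten gaps move by no more than 0.9 kcal/mol; 99 of the pairs have a gap that is called in electronic energy: in free energy the order is kept in 79 of these, turned round in none and too close to call in 20; the count holds this pair too. With a further pair of the class in view, the gap in free energy is estimated as the gap in electronic energy, plus or minus 0.9 kcal/mol in eight cases of ten; the barriers themselves move at least twice as far: 1.0 kcal/mol in the median against 0.5 kcal/mol; what is counted is how the change of the kind of energy carries through a pair, not the error of the harmonic treatment. Worked on this pair: a move of 1.0 kcal/mol, beyond the 0.9 kcal/mol that eight of ten keep; the propanoyl member has the lower barrier in electronic energy and in free energy alike: the order holds.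

How often such an estimate holds was counted on some computed cases of the class; for further cases it may hold less often.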